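`C[O:8][C:7][O:4]C.C[SiH3:5]`

C7-Si5 and C7-H5 have to be made, and Si5-H5 has to be broken, in `C[O:8][C:7][O:4]C.C[SiH3:5]>>C[O:8][C@@H:7]([O:4]C)[SiH2:5]C`.

The step drawn here, read from left to right, is an insertion of a singlet carbene into the Si-H bond of a hydrosilane.

What are the two molecules on the left? The carbene is dimethoxycarbene, `C[O:8][C:7][O:4]C`. Its carbene carbon C7 has two bonds, one to O8 and one to O4, and each of these oxygens carries a methyl group. The hydrosilane is methylsilane, `C[SiH3:5]`, in which Si5 carries a methyl group and three hydrogens, H5 among them.

What stands on the right? One molecule, `C[O:8][CH:7]([O:4]C)[SiH2:5]C`, where the two partners are joined through the new C7-Si5 bond.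

Where does H5 sit on that side? It is bonded to C7 through the new C7-H5 bond, and the Si5-H5 bond is gone. C7 now has four bonds, two of them new, and both new bonds meet at this one carbon.

The geometries, the harmonic frequencies and the energies all come from one level, B3LYP-D3(BJ)/def2-SVP in the gas phase; throughout this class two molecules become one; a reaction energy here is the product side's energy less the reactant side's, taken between the separate, relaxed molecules of the two sides; each species counts as an ideal gas at 1 atm, 298.15 K. A correction of +14.6 kcal/mol leads from this step's reaction energy of -42.7 kcal/mol in electronic energy to -28.1 kcal/mol in free energy. By itself the entropy term is +11.0 kcal/mol: of two molecules' translation and rotation only one molecule's is left in the product; beside the entropy term stands +3.6 kcal/mol of zero-point energy and thermal enthalpy. Class aside, over 22,021 computed steps in which two molecules become one, none larger than 28 non-hydrogen atoms, the median of the corrections is +18.1 kcal/mol and four in five fall between +16.1 kcal/mol and +19.7 kcal/mol; without a class to go by, the estimate is the electronic reaction energy plus 18.1 kcal/mol, give or take 2.0 kcal/mol. That count is mostly of cycloadditions, though, and a whole class of any kind can lie outside its margin, often at about 15 kcal/mol. In this one class 39 steps are counted: median correction +16.8 kcal/mol, four fifths of them between +15.1 kcal/mol and +18.3 kcal/mol; this step lies under that range. On a further step of the class the estimate of the reaction energy in free energy is its electronic reaction energy plus 16.8 kcal/mol, give or take 1.7 kcal/mol, as far as that range reaches from the median; such a margin covers the correction alone and says nothing of how accurate either reaction energy is. For this step the coarser estimate is -24.6 kcal/mol, the computed value -28.1 kcal/mol: 3.5 kcal/mol away, outside the coarser rule's margin of 2.0 kcal/mol. The class's rule on this step: -42.7 kcal/mol plus 16.8 kcal/mol gives -25.9 kcal/mol, 2.2 kcal/mol from the computed -28.1 kcal/mol, outside the class's margin of 1.7 kcal/mol; on this step the class's rule is the closer of the two.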